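`O=[C:6]1[CH:7]=[C:9](C(F)(F)F)[C@H:1]1C1OCCO1`

The bond that has to break is C6-C1, in the reaction `O=[C:6]1[CH:7]=[C:9](C(F)(F)F)[C@H:1]1C1OCCO1>>O=[C:6]=[CH:7]/[C:9](C(F)(F)F)=[CH:1]/C1OCCO1`. No bond between separate atoms has to be made. Around the breaking bond the drawn orders shift: C7-C9 drops to a single bond, C6-C7 rises to a double bond, and C9-C1 rises to a double bond.

The step drawn here, read from left to right, is an electrocyclic ring opening of a cyclobutenone to a vinylketene.

The reactant has a four-membered ring of carbon atoms. Within it, C6 carries the carbonyl oxygen, C7 carries a hydrogen, C9 carries the trifluoromethyl group, and C1 carries a hydrogen and the ring with two oxygen atoms. In the product the same atoms form an open chain, with the oxygen on C6, then C7, C9 and C1 in a row. The trifluoromethyl group stays on C9, and the ring with two oxygen atoms stays on C1. C1 is a stereocentre in the reactant and a doubly bonded carbon in the product. The path starts at the closed ring and finishes at the open chain, and C6-C1 is the bond to follow along it.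

Two conventions hold from here on. Unless the sentence names something else, read every energy as electronic energy at B3LYP-D3(BJ)/def2-SVP in the gas phase and every barrier as measured from the minimum at the reactant end of the path. Bond orders are Wiberg bond orders in the IAO basis.

Where does the transition state lie? The transition state lies at 53% of the stretch of the path in which the bonds change.

How far has the bond change come there? Judged by how far the bond change has come at the transition state, 55% (under 40% early, over 60% late), the transition state is central; the per cent of the stretch says where it lies on the way, which is another measure.

Where along the stretch does C6-C1 reach the middle of its change? C6-C1 has made half of its change by 50% of the stretch of the path in which the bonds change.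

What do the two atoms C6 and C1 look like close to the transition state? At 51% of the stretch of the path in which the bonds change, the electronic energy at B3LYP-D3(BJ)/def2-SVP in the gas phase is 26.5 kcal/mol above the minimum at the reactant end of the path, with C6-C1 at 2.08 Å (bond order 0.46).

How high is the barrier that the ring has to pass? The calculation puts the climb at a barrier of 26.5 kcal/mol in electronic energy above the minimum at the reactant end of the path at B3LYP-D3(BJ)/def2-SVP in the gas phase. Beside it stands a barrier of 29.0 kcal/mol in electronic energy above the minimum at the reactant end of the path at ωB97M-V/def2-TZVP//B3LYP-D3(BJ)/def2-SVP in the gas phase. The path runs in one stage.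

What then remains of C6-C1 beyond the transition state? At 74% of the stretch of the path in which the bonds change, the electronic energy at B3LYP-D3(BJ)/def2-SVP in the gas phase is 22.3 kcal/mol above the minimum at the reactant end of the path, with C6-C1 at 2.27 Å (bond order 0.22). At 74% of that stretch the path is not yet at its end: the energy there lies 21.5 kcal/mol above the minimum at the product end of the path. The step has a reaction energy of 0.8 kcal/mol in electronic energy between the minima at the two ends of the path at B3LYP-D3(BJ)/def2-SVP in the gas phase.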